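The reactant `[H]/N=[C:9](C)\[C:6](O)=[C:3](\C)[O:4]C` is a short conjugated chain. C9 is the carbon of an imine group and also bears a methyl group. It is joined to C6, which carries a hydroxyl group, and C6 is doubly bonded to C3. C3 holds a methyl group and the methoxy oxygen O4. The products are `[H]/N=[C:9](/C)[O:4]C` and `C[C:3]#[C:6]O`. To get from one side to the other, C9-O4 forms, C6-C9 breaks and C3-O4 breaks, while the drawn double bond between C6 and C3 becomes the triple bond of the hydroxyalkyne. The reacting atoms C9, C6, C3 and O4 close a ring of four atoms at the transition state.

From these structures the forecaster reasoned that a four-centre arrangement overlaps poorly and that a hydroxyalkyne is a costly product, so that the barrier should be very large. The forecaster thought that the imine nitrogen would make C9 ready to accept a lone pair of O4. It reasoned that the hydroxyl group on C6 and the methyl group on C3 would support positive character on the carbon chain as the oxygen departs. The transfer of oxygen was therefore expected to open the motion, with C9-O4 changing before C6-C9. Since the products were expected to lie above the reactant and the carbon-carbon cleavage to trail, the forecaster concluded that the transition state would be late. The forecaster expected that the path would run in two stages. The forecaster pictured that oxygen migration would come first and that carbon-carbon scission would come second.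

Two conventions are needed to follow the computed path. For the energies, the level is B3LYP-D3(BJ)/def2-SVP in the gas phase and the energies are given in electronic energy, unless something else is named; a barrier is counted from the minimum at the reactant end of the path. For the bonds, charges are IAO charges and bond orders are Wiberg bond orders in the IAO basis.

The place to look at the start is the distance between O4 and C9, set beside the two bonds that are to be given up: at 25% of the stretch of the path in which the bonds change the electronic energy at B3LYP-D3(BJ)/def2-SVP in the gas phase is 19.5 kcal/mol above the minimum at the reactant end of the path, with C9-O4 at 2.32 Å (bond order 0.04), C6-C9 at 1.50 Å (0.97), C3-O4 at 1.40 Å (0.95).

Next comes the top of the profile. The calculation finds an 85.7 kcal/mol barrier in electronic energy above the minimum at the reactant end of the path at B3LYP-D3(BJ)/def2-SVP in the gas phase. A single-point energy on the same geometries yields an 87.8 kcal/mol barrier in electronic energy above the minimum at the reactant end of the path at ωB97M-V/def2-TZVP//B3LYP-D3(BJ)/def2-SVP in the gas phase. On the height, the blind forecast of 65.0 kcal/mol for the barrier in electronic energy above the minimum at the reactant end of the path at B3LYP-D3(BJ)/def2-SVP in the gas phase came out 20.7 kcal/mol too low.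

Where on the path does this maximum stand? The transition state lies at 71% of the stretch of the path in which the bonds change. The blind forecast that the transition state would be late does not hold: judged by how far the bond changes have come, the transition state is central.

Just beyond the maximum, the same three bonds can be inspected again, now with O4 close to its new partner: at 75% of the stretch of the path in which the bonds change the electronic energy at B3LYP-D3(BJ)/def2-SVP in the gas phase is 84.9 kcal/mol above the minimum at the reactant end of the path, with C9-O4 at 1.54 Å (bond order 0.74), C6-C9 at 1.66 Å (0.66), C3-O4 at 2.14 Å (0.19).

What remains is the sequence of the bond changes. For the two bonds that break, along the path C6-C9 lags behind C3-O4. As to the new bond and the carbon-carbon bond, the blind forecast that C9-O4 would change before C6-C9 along the path has the numbers leaning in its favour: they put C9-O4 ahead, though not by enough on every measure for a firm call. Regarding the form of the profile as a whole, the forecast that the path would run in two stages does not hold: the path runs in one stage.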